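In `CC(=O)[N-:4][N+:5](C)=[CH2:3].COC[CH:6]=[CH2:1]>>COC[C@H:6]1[CH2:3][N:5](C)[N:4](C(C)=O)[CH2:1]1`, C3-C6 and N4-C1 form, C3-N5 drops to a single bond, and C6-C1 drops to a single bond. As drawn, from left to right, this step is a 1,3-dipolar cycloaddition of an azomethine imine to an alkene. The dipole is a chain of three atoms: C3, N5 and N4. C3 is a methylene carbon joined by a double bond to N5, which carries the positive formal charge and a methyl group. N4, bonded to N5, carries the negative formal charge and an acetyl group. The alkene has a terminal methylene carbon, C1, joined by a double bond to C6, and C6 bears a methoxymethyl group and one hydrogen. The two new bonds close a saturated five-membered ring that holds both nitrogens side by side, and neither nitrogen bears a formal charge in the product. C1 and C3 are now ring methylene carbons, with C1 attached to the acetylated N4 and C3 to the methylated N5. C6, a stereocentre as drawn, now stands between them and bears the methoxymethyl group. Electronic energies in the gas phase, barriers from the separated molecules; both levels on geometries from B3LYP-D3(BJ)/def2-SVP. 11.8 kcal/mol at M06-2X/def2-TZVP, 11.6 kcal/mol at ωB97M-V/def2-TZVP: this step's barrier moves by -0.2 kcal/mol between the two. Over 97 steps of the class, computed alike, that change has a median of -0.2 kcal/mol; its middle eight tenths run from -0.7 kcal/mol to +0.1 kcal/mol: this step lies inside that span. A small median move, -0.2 kcal/mol: what counts on a next step of this class computed alike is the allowance, 0.5 kcal/mol around the barrier at M06-2X/def2-TZVP with the median added: it held in eight of ten or more of these steps. Two distances for this step: 0.2 kcal/mol between its barriers at M06-2X/def2-TZVP and at ωB97M-V/def2-TZVP as they stand, 0.0 kcal/mol once the median is added (11.6 kcal/mol): the latter is within the allowance. This step belongs to the 97 steps counted.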